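Take the substituents first, in `FC(F)(F)[C:6]([CH:3]=[CH2:2])=[CH2:8].O=C/[CH:9]=[CH:5]/C(F)(F)F>>O=C[C@H:9]1[CH2:2][CH:3]=[C:6](C(F)(F)F)[CH2:8][C@@H:5]1C(F)(F)F`. On the left partner, C6 carries a trifluoromethyl group and stands next to the methylene end C8, while C3, next to the other methylene end C2, carries only a hydrogen. On the right partner, C9 carries the formyl group and C5 carries a second trifluoromethyl group. As drawn, from left to right, this step is a Diels-Alder reaction. C2 meets C9 and C8 meets C5, so C2-C9 and C8-C5 form and a ring of six carbons closes. C3-C6 rises to a double bond, while C2-C3, C6-C8 and C9-C5 each drop to a single bond. The path studied here runs through an exo transition state, with the formyl group s-cis to the reacting C9-C5 double bond.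

How hard should that be? The forecaster reasoned that the trifluoromethyl group would draw electron density out of the diene. It expected the formyl group and the second trifluoromethyl group to do the same to the other partner. The forecaster concluded that the frontier orbitals would match poorly. The group on C5 should also get in the way of the forming C8-C5 bond and push the barrier up further. The forecaster reasoned that trading two pi bonds for two sigma bonds would release plenty of energy. It expected the trifluoromethyl groups to mute that release slightly.

Unless something else is named, an energy here is an electronic energy at ωB97M-V/def2-TZVP on geometries from B3LYP-D3(BJ)/def2-SVP in the gas phase, and a barrier is counted from the separated molecules. The calculation gives a barrier of 14.3 kcal/mol in electronic energy above the separated molecules at ωB97M-V/def2-TZVP//B3LYP-D3(BJ)/def2-SVP in the gas phase. The blind forecast of 25.5 kcal/mol for the barrier in electronic energy above the separated molecules at ωB97M-V/def2-TZVP//B3LYP-D3(BJ)/def2-SVP in the gas phase lies 11.2 kcal/mol over the calculated value.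

One saddle point can carry several barrier numbers. With the saddle point and the minima on both sides kept as optimised at B3LYP-D3(BJ)/def2-SVP, the barrier in electronic energy above the separated molecules in the gas phase comes to 6.2 kcal/mol at B3LYP-D3(BJ)/def2-SVP, 5.6 kcal/mol at B3LYP-D3(BJ)/6-31G(d), 13.8 kcal/mol at ωB97X-D/6-311+G(d,p) and 14.3 kcal/mol at ωB97M-V/def2-TZVP. Now the shifts, one at a time. In electronic energy in the gas phase, the change from B3LYP-D3(BJ)/def2-SVP to B3LYP-D3(BJ)/6-31G(d)//B3LYP-D3(BJ)/def2-SVP moves the barrier, counted from the separated molecules, by 0.6 kcal/mol, which counts as about the same. In electronic energy in the gas phase, the change from B3LYP-D3(BJ)/def2-SVP to ωB97X-D/6-311+G(d,p)//B3LYP-D3(BJ)/def2-SVP raises the barrier, counted from the separated molecules, by 7.6 kcal/mol.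

Now to the product end of the step. The path ends with a reaction energy of -45.5 kcal/mol in electronic energy between the minima at the two ends of the path at ωB97M-V/def2-TZVP//B3LYP-D3(BJ)/def2-SVP in the gas phase. The same path shows a reaction energy of -42.7 kcal/mol in electronic energy between the minima at the two ends of the path at B3LYP-D3(BJ)/def2-SVP in the gas phase. The two sides show a reaction energy of -51.3 kcal/mol in electronic energy between the separate, relaxed molecules of the two sides at ωB97M-V/def2-TZVP//B3LYP-D3(BJ)/def2-SVP in the gas phase. The blind forecast of -36.0 kcal/mol for the reaction energy in electronic energy between the separate, relaxed molecules of the two sides at ωB97M-V/def2-TZVP//B3LYP-D3(BJ)/def2-SVP in the gas phase lies 15.3 kcal/mol over the calculated value.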